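`Br[C:5]#[N+:1][O-:3].FC(F)(F)/[N:6]=[CH:8]/c1ccccc1>>FC(F)(F)[N:6]1[C:5](Br)=[N:1][O:3][C@H:8]1c1ccccc1`

`Br[C:5]#[N+:1][O-:3].N#CC/[N:6]=[CH:8]/c1ccccc1>>N#CC[N:6]1[C:5](Br)=[N:1][O:3][C@H:8]1c1ccccc1`

Read from left to right, both reactions drawn here are of one class: each is a 1,3-dipolar cycloaddition of a nitrile oxide to an imine.

One group on N6 separates the trifluoromethyl member from the cyanomethyl member. In the trifluoromethyl member, N6 carries a carbon with three fluorines on it; in the cyanomethyl member, N6 carries a methylene carbon with a cyano group on it. Nothing else differs between the two drawings. N6 is one of the reacting atoms, and the changed group sits directly on it, on an atom that takes up a new bond.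

The nitrile oxide is common to both reactions. Bromine sits on C5, C5 is triple-bonded to N1, N1 has the formal plus charge and O3 the formal minus charge. The imine partner has N6 double-bonded to C8, and C8 carries a hydrogen and a phenyl ring.

In both reactions two bonds form: C5-N6 and O3-C8. The two ends of the nitrile oxide, C5 and O3, add across the imine's double bond, and N6-C8 drops to a single bond. C5-N1 is drawn as a triple bond in the nitrile oxide and as a double bond in the product. No bond breaks as drawn, and no atom is lost.

Each product is a neutral five-membered ring made of O3, N1, C5, N6 and C8, with the bromine on C5. C8 now has four different substituents and is drawn as a stereocentre.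

The numbers compared are electronic energies in the gas phase; the geometries come from B3LYP-D3(BJ)/def2-SVP for both levels; gaps of 1.0 kcal/mol or less are left uncalled; for either member a barrier is the height above the separated molecules.

At M06-2X/def2-TZVP the barrier is 13.3 kcal/mol for the trifluoromethyl member and 14.1 kcal/mol for the cyanomethyl member, a gap of 0.8 kcal/mol: too close to call.

At ωB97M-V/def2-TZVP the calculation gives 9.6 kcal/mol for the trifluoromethyl member and 10.7 kcal/mol for the cyanomethyl member: the trifluoromethyl member has the lower barrier, by 1.1 kcal/mol.

The trifluoromethyl member's barrier moves by -3.7 kcal/mol from M06-2X/def2-TZVP to ωB97M-V/def2-TZVP, the cyanomethyl member's by -3.4 kcal/mol; the cyanomethyl member's barrier less the trifluoromethyl member's makes a gap of +0.8 kcal/mol before the change and of +1.1 kcal/mol after, a move of 0.3 kcal/mol.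

With 79 pairs of 66 reactions of this class counted, a single barrier moves by a median of 2.6 kcal/mol, the gap of a pair by a median of 0.7 kcal/mol, signs left aside; eight of ten gaps stay within 1.0 kcal/mol; among the 63 pairs with a called gap at M06-2X/def2-TZVP the order is the same at ωB97M-V/def2-TZVP for 55, the other way round for none and too close to call for 8; the count takes in this pair too.

With a further pair of the class in view, the estimate of the gap at ωB97M-V/def2-TZVP is the gap at M06-2X/def2-TZVP, to within 1.0 kcal/mol in eight cases of ten; the barriers themselves move at least twice as far: 2.6 kcal/mol in the median against 0.7 kcal/mol; these numbers leave aside how near either level comes to the truth.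

The gap of this pair moves by 0.3 kcal/mol, which lies within the 1.0 kcal/mol that covers eight cases of ten; and an order that cannot be called at M06-2X/def2-TZVP is called at ωB97M-V/def2-TZVP: the lower barrier is the trifluoromethyl member's.

How often such an estimate holds was counted on some computed cases of the class; for further cases it may hold less often.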